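`CN(C)C(=O)[C:5]1=[CH:8][C@@H:3](C)[O:2]1`

O2-C3 breaks in this step, and no bond forms between atoms that are unconnected in the reactant. The other three changes are changes of order: O2-C5 rises to a double bond, C8-C3 rises to a double bond, and C5-C8 drops to a single bond. The reaction as a whole is `CN(C)C(=O)[C:5]1=[CH:8][C@@H:3](C)[O:2]1>>CN(C)C(=O)[C:5](/[CH:8]=[CH:3]/C)=[O:2]`, which leads from the reactant `C[C@@H]1C=C(C(=O)N(C)C)O1` to the product `C/C=C/C(=O)C(=O)N(C)C`. Nothing is added or removed, so reactant and product are isomers.

The reactant holds a four-membered ring of three carbon atoms and one oxygen atom, with one carbon-carbon double bond inside the ring. Going round the ring from O2, the atoms are C3, C8 and C5, and C5 is bonded back to O2. C3 carries a methyl group and one hydrogen, and it is the one stereogenic centre of the molecule as drawn. C8 carries one hydrogen. C5 carries the dimethylamide group, attached through its carbonyl carbon, so the ring oxygen O2 and the amide carbonyl carbon are both bonded to C5. The amide nitrogen bears two methyl groups. No bond of the dimethylamide group or of the methyl group on C3 stands among those that change.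

The product has no ring. Its chain runs from the methyl group through C3 and C8 to C5, and from there to the amide carbonyl carbon. The methyl group stays on C3, and C3 and C8 each keep their one hydrogen. The alkene is drawn with the methyl group and C5 on opposite sides, in the (E) form, and the stereogenic centre at C3 is gone. O2, the ring oxygen of the reactant, is the ketone oxygen on C5 in the product. The dimethylamide group stays on C5, so the ketone carbon is directly bonded to the amide carbonyl carbon.

This reaction's class has a card, which rests on 54 reactions of our own computing; each is, as drawn, a four-electron ring opening of a 2H-oxete, and has a path that joins its two ends; all of them are computed here along the path that forms the new stereogenic double bond in the (E) form, start from a 2H-oxete with two groups, one of them a methyl group, and have 10 to 16 non-hydrogen atoms in all. At ωB97M-V/def2-TZVP//B3LYP-D3(BJ)/def2-SVP in the gas phase, all energies are electronic; a barrier counts from the minimum at the reactant end of the path. Eight of ten barriers of the card lie between 18.9 kcal/mol and 26.8 kcal/mol; the median is 24.9 kcal/mol. How far such an estimate carries, the members show: left out in turn and given the median of the others, they are missed by 2.8 kcal/mol on the mean; for 56% of them the estimate lies within two kcal/mol. This reaction's own estimate, made without it, is 24.9 kcal/mol. The barrier from the calculation itself is 25.3 kcal/mol. Against the card's middle eight tenths this barrier lies inside the span. The estimate is 0.4 kcal/mol too low; this miss is smaller than the card's mean error, 2.8 kcal/mol. At the saddle point, O2-C3 measures 1.96 Å to 2.07 Å in eight of ten of the card's reactions, 1.98 Å by the card's estimate and 1.97 Å in the calculation. Judged by how far the bond changes have come, the transition state is central.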